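In `COc1ccc([C:6]#[CH:4])cc1.C[S:3][OH:1]>>COc1ccc([C:6](=[CH2:4])[S@@:3](C)=[O:1])cc1`, C4-H1 and C6-S3 have to form and O1-H1 has to break. Read the drawing atom by atom: H1 leaves O1 of the sulfenic acid and ends on C4, the terminal alkyne carbon, while S3 ends on C6, the carbon that carries the aryl ring. S3 keeps its methyl group, and the triple bond joining C4 and C6 is drawn as a double bond in the product, as is the single bond joining O1 and S3. As drawn, from left to right, this step is a syn addition of a sulfenic acid to an alkyne over five centres, giving the vinyl sulfoxide.

Before any barrier for this saddle point means something, a sceptic has to ask what it is a number of. What kind of energy is quoted? Counted from which zero? At which level, on which geometry, and in which medium? How far does the figure move when one of these is changed, and where does the step end?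

A convention has to come first: energies are given in electronic energy at ωB97M-V/def2-TZVP//B3LYP-D3(BJ)/def2-SVP in the gas phase, unless something else is named, and a barrier is counted from the separated molecules. With that agreed, the calculation assigns this saddle point a barrier of 12.7 kcal/mol above the separated molecules, in electronic energy at ωB97M-V/def2-TZVP//B3LYP-D3(BJ)/def2-SVP in the gas phase.

Is that figure a property of the saddle point alone? The structures can be held fixed while the method of evaluating their energy is exchanged. Level after level on the same structures (the saddle point and the minima on both sides, from B3LYP-D3(BJ)/def2-SVP), the barrier in electronic energy above the separated molecules in the gas phase reads 6.3 kcal/mol at B3LYP-D3(BJ)/def2-SVP, 6.2 kcal/mol at B3LYP-D3(BJ)/6-31G(d), 15.3 kcal/mol at M06-2X/6-311+G(d,p) and 12.7 kcal/mol at ωB97M-V/def2-TZVP. What has each exchange done against the level that produced the geometry? That level serves as the reference for the next two comparisons. Going from B3LYP-D3(BJ)/def2-SVP to B3LYP-D3(BJ)/6-31G(d)//B3LYP-D3(BJ)/def2-SVP, in electronic energy in the gas phase, moves the barrier, counted from the separated molecules, by 0.1 kcal/mol, which counts as about the same. For the second comparison, going from B3LYP-D3(BJ)/def2-SVP to M06-2X/6-311+G(d,p)//B3LYP-D3(BJ)/def2-SVP, in electronic energy in the gas phase, raises the barrier, counted from the separated molecules, by 9.0 kcal/mol.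

So far the molecules have had no surroundings. Does a continuum around them move the figure, and does the choice of continuum model matter? Two solvents are on hand, each with two models. Going from the gas phase to a conductor-like polarizable continuum model of acetonitrile at B3LYP-D3(BJ)/def2-SVP, in electronic energy, raises the barrier, counted from the separated molecules, by 3.1 kcal/mol. In the second model of that solvent, going from the gas phase to the SMD (solvation model based on density) continuum model of acetonitrile at B3LYP-D3(BJ)/def2-SVP, in electronic energy, raises the barrier, counted from the separated molecules, by 3.2 kcal/mol. Now the other solvent must be asked the same question. Going from the gas phase to a conductor-like polarizable continuum model of toluene at B3LYP-D3(BJ)/def2-SVP, in electronic energy, raises the barrier, counted from the separated molecules, by 1.8 kcal/mol. In its second model, going from the gas phase to the SMD (solvation model based on density) continuum model of toluene at B3LYP-D3(BJ)/def2-SVP, in electronic energy, raises the barrier, counted from the separated molecules, by 1.8 kcal/mol.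

One question remains: where does the step lead once the saddle point is passed? The step has a -23.6 kcal/mol reaction energy between the minima at the two ends of the path, in electronic energy at ωB97M-V/def2-TZVP//B3LYP-D3(BJ)/def2-SVP in the gas phase. The path has a -16.7 kcal/mol reaction energy between the minima at the two ends of the path, in electronic energy at B3LYP-D3(BJ)/def2-SVP in the gas phase.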